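Start at the reactant end of the path, with the open chain `C=C/C(=C\C(C)=C=O)c1ccncc1`. The step as drawn, with labels on the reacting atoms: `C[C:7](/[CH:6]=[C:1](/c1ccncc1)[CH:9]=[CH2:3])=[C:8]=O>>C[C:7]1=[CH:6][C:1](c2ccncc2)=[CH:9][CH2:3][C:8]1=O`. As drawn, from left to right, this step is a six-electron ring closure of a dienylketene to a cyclohexa-2,4-dienone.

Read the chain from its methylene end. C3 is a terminal methylene, double-bonded to C9. C9 is single-bonded to C1, and C1 carries the pyridyl ring and a double bond to C6. C6 is single-bonded to C7. C7 carries the methyl group and a double bond to C8, and C8 carries the oxygen by a second double bond. That makes three carbon-carbon double bonds in the open chain, with C3 and C8 at the two ends of a run of six carbons.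

On the other side of the arrow stands `C[C:7]1=[CH:6][C:1](c2ccncc2)=[CH:9][CH2:3][C:8]1=O`. The ring as drawn has six members. C8 is now a ring ketone carbon, bonded to C7 and C3. C7 keeps the methyl group and has a double bond to C6. C1 keeps the pyridyl ring and has a double bond to C9. C3 is a ring methylene. The ring holds two carbon-carbon double bonds. No hydrogen moves: C3 has two on both sides, C6 and C9 one each.

So, bond by bond: C8-C3 forms, and no bond breaks. C7-C6 and C1-C9 rise to double bonds. C8-C7, C6-C1 and C9-C3 drop to single bonds.

Two conventions for all that comes. The level is B3LYP-D3(BJ)/def2-SVP in the gas phase and the energies are given in electronic energy, unless something else is named; a barrier is counted from the minimum at the reactant end of the path. By bond order is meant the Wiberg bond order in the IAO basis.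

Where does the transition state lie? The transition state lies at 38% of the stretch of the path in which the bonds change.

How high is the climb to that point? The climb comes out as a barrier of 6.3 kcal/mol in electronic energy above the minimum at the reactant end of the path at B3LYP-D3(BJ)/def2-SVP in the gas phase. Right beside it stands a barrier of 9.9 kcal/mol in electronic energy above the minimum at the reactant end of the path at ωB97M-V/def2-TZVP//B3LYP-D3(BJ)/def2-SVP in the gas phase.

How far has the bond change come at the transition state? Judged by how far the bond change has come at the transition state, 25% (under 40% early, over 60% late), the transition state is early; the per cent of the stretch says where it lies on the way, which is another measure. The path runs in one stage.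

What do C8 and C3 look like once the saddle point is passed? At 51% of the stretch of the path in which the bonds change the electronic energy at B3LYP-D3(BJ)/def2-SVP in the gas phase is 4.7 kcal/mol above the minimum at the reactant end of the path, with C8-C3 at 2.10 Å (bond order 0.43). C8-C3 is half changed at 55% of the stretch of the path in which the bonds change.

What stands at the far side of the stretch for the same two atoms, C8 and C3? At 99% of the stretch of the path in which the bonds change the electronic energy at B3LYP-D3(BJ)/def2-SVP in the gas phase is 23.5 kcal/mol below the minimum at the reactant end of the path, with C8-C3 at 1.61 Å (bond order 0.92).

At 99% of that stretch the path is not yet at its end: the energy there lies 9.3 kcal/mol above the minimum at the product end of the path. The calculation puts the step at a -32.8 kcal/mol reaction energy in electronic energy between the minima at the two ends of the path at B3LYP-D3(BJ)/def2-SVP in the gas phase.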